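Let us read the bonds we have to make and break off the board: `C[C@@]12OC(=O)[C@]1([C@@H](O)C1CCCCC1)NC(=O)[C@@H]2C[CH:5]=[O:9].C/[CH:3]=[CH:2]\[N:7]1CCC[C@@H]1[C:6](=O)[OH:10]>>C[C@@]12OC(=O)[C@]1([C@@H](O)C1CCCCC1)NC(=O)[C@@H]2C[C@@H:5]([OH:9])[C@H:3](C)/[CH:2]=[N+:7]1\CCC[C@@H]1[C:6](=O)[O-:10]`. Two bonds form and one breaks. C5-C3 is the new carbon-carbon bond, joining the aldehyde carbon C5 of the substrate to C3, the carbon of the propanal proline enamine that bears the methyl group. O9-H10 forms on the aldehyde oxygen, and H10-O10 breaks at the acid group of the proline ring. Around these, C2-C3 drops to a single bond, N7-C2 rises to a double bond, and C5-O9 drops to a single bond. In the product N7 carries a positive formal charge and O10 a negative one. This is an addition of a proline enamine to an aldehyde. We ran OrbMol v2, a neural network potential.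

How high is the barrier of this step? Which kind of energy do we quote, and from which zero do we count? We need one convention on the board: all is gas phase and electronic energy, with the separated molecules as the zero, unless said otherwise. The calculation places the saddle point at a barrier of 11.9 kcal/mol above the separated molecules, in electronic energy. Only one starting conformer was followed. For this class the saddle point is lowered by three tenths of a kcal/mol to match DFT.

Now we go from the bare electronic energy to free energy. The treatment of low modes after Grimme gives each vibration an entropy between that of a harmonic oscillator and that of a free rotor, closer to the rotor the softer the vibration, while zero-point energy and enthalpy stay harmonic. With this treatment we write a barrier of 28.7 kcal/mol above the separated molecules, in free energy (Grimme, 1 atm) on the board. Free energy (low modes after Grimme, 1 atm) in place of electronic energy raises the barrier, counted from the separated molecules, by 16.8 kcal/mol. Next comes the standard state, and the calculation has a barrier of 26.8 kcal/mol above the separated molecules, in free energy (Grimme, 1 M). Free energy (low modes after Grimme, 1 M) in place of electronic energy raises the barrier, counted from the separated molecules, by 14.9 kcal/mol.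

Then the zero itself. Two partners offer two places to count from: the separated molecules, and the minimum that the pair forms. Counted from the complex of the two partners the barrier in electronic energy is 7.5 kcal/mol higher than counted from the separated molecules. Our board then carries a barrier of 19.4 kcal/mol above the complex of the two partners, in electronic energy. The free-energy counterpart is a barrier of 20.6 kcal/mol above the complex of the two partners, in free energy (Grimme, 1 atm).

The step has a -1.8 kcal/mol reaction energy between the minima at the two ends of the path, in electronic energy. The potential was fitted to ωB97M-V/def2-TZVPD.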